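`FC(F)(F)[C:1]([CH:8]=[CH2:3])=[CH2:6].C[N:4]=[O:9]>>C[N:4]1[CH2:6][C:1](C(F)(F)F)=[CH:8][CH2:3][O:9]1`

`Cl[C:1]([CH:8]=[CH2:3])=[CH2:6].C[N:4]=[O:9]>>C[N:4]1[CH2:6][C:1](Cl)=[CH:8][CH2:3][O:9]1`

Each of the two reactions drawn here, read from left to right, is a hetero-Diels-Alder reaction of a diene with a heterodienophile.

The single change between the two structures lies on C1 of the diene: the trifluoromethyl member carries a trifluoromethyl group there, and the chloro member carries a chlorine atom. The rest of the drawing is shared. Each diene is a chain of four carbons, with double bonds C6-C1 and C8-C3 joined through the single bond C1-C8. The partner in both reactions is nitrosomethane, whose nitrogen N4 bears a methyl group and is double-bonded to O9. Two bonds form, C6-N4 and C3-O9, and none breaks. C6-C1, C8-C3 and N4-O9 each drop to a single bond, and C1-C8 rises to a double bond. The varied group stands on C1, an inner carbon of the diene that takes part in neither new bond. C1 is bonded directly to C6, the terminal carbon that bonds to N4, while C3, the other terminal carbon, is separated from C1 by C8. Each product is a six-membered ring of N4, C6, C1, C8, C3 and O9, in which nitrogen and oxygen are neighbours. The ring's one carbon-carbon double bond joins C1 and C8, so the varied group ends on an alkene carbon, and the methyl group stays on N4.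

A barrier means, for both members, the height above the separated molecules; the geometries come from B3LYP-D3(BJ)/def2-SVP for both levels; every barrier below is an electronic energy in the gas phase; a gap is called only where it is larger than 1.0 kcal/mol.

The trifluoromethyl member comes to a barrier of 9.1 kcal/mol at M06-2X/def2-TZVP, the chloro member to one of 11.1 kcal/mol; between the two lies a gap of 2.0 kcal/mol, the trifluoromethyl member being the lower.

At ωB97M-V/def2-TZVP the calculation gives 10.2 kcal/mol for the trifluoromethyl member and 12.4 kcal/mol for the chloro member: the two lie 2.2 kcal/mol apart, and the trifluoromethyl member has the lower barrier.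

Set against M06-2X/def2-TZVP, ωB97M-V/def2-TZVP moves the trifluoromethyl member's barrier by +1.1 kcal/mol and the chloro member's by +1.3 kcal/mol; the chloro member's barrier less the trifluoromethyl member's makes a gap of +2.0 kcal/mol before the change and of +2.2 kcal/mol after, a move of 0.2 kcal/mol.

For the 527 pairs counted in this class, which 530 reactions make up, 0.5 kcal/mol is the median size of a barrier's move and 0.2 kcal/mol that of a gap's; eight of ten gaps move by 0.4 kcal/mol or less; of the 379 pairs whose gap is called at M06-2X/def2-TZVP, the order is kept at ωB97M-V/def2-TZVP by 361, turned round by none and too close to call for 18; this pair is among those counted.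

For a further pair of this class, take the gap at M06-2X/def2-TZVP as the estimate of the gap at ωB97M-V/def2-TZVP, usually to within 0.4 kcal/mol; a single barrier is another matter: its median move, 0.5 kcal/mol, is at least twice the gap's, 0.2 kcal/mol; these numbers leave aside how near either level comes to the truth.

The gap of this pair moves by 0.2 kcal/mol, which lies within the 0.4 kcal/mol of eight in ten; the order of the two holds, with the trifluoromethyl member the lower at M06-2X/def2-TZVP as at ωB97M-V/def2-TZVP.

How often such an estimate holds was counted on some computed cases of the class; for further cases it may hold less often.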